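`CC(=O)OC[C:8](=[O:10])[CH:5]=[C:9]=[O:1].[CH:4]#[CH:6]>>CC(=O)OC[c:8]1[o:10][cH:4][cH:6][c:9](=[O:1])[cH:5]1`

`FC(F)(F)[C:8]([CH:5]=[C:9]=[O:1])=[O:10].[CH:4]#[CH:6]>>FC(F)(F)[c:8]1[cH:5][c:9](=[O:1])[cH:6][cH:4][o:10]1`

The two reactions shown share their class: either one, taken from left to right as drawn, is a [4+2] cycloaddition of an alpha-oxoketene with an alkyne to a 4H-pyran-4-one.

The single change between the two structures is the group on C8: an acetoxymethyl group in the acetoxymethyl member, a trifluoromethyl group in the trifluoromethyl member. On the left-hand side of each reaction stand two molecules, an alpha-oxoketene and the alkyne, whose two carbons are C4 and C6. In the alpha-oxoketene, C8 carries the carbonyl oxygen O10 and is joined to C5, and C5 is doubly bonded to the ketene carbon C9, which ends in O1. The right-hand side of each reaction is one molecule with a six-membered ring that has one oxygen among its ring atoms. The ring sequence is O10, C4, C6, C9, C5, C8 and back to O10, with O1 as a carbonyl oxygen outside the ring on C9. In both members, two bonds form, O10-C4 and C9-C6, and these close the ring. No pair of atoms bonded on the left-hand side is parted. O10-C8 and C5-C9 each drop to a single bond, C8-C5 rises to a double bond, and the triple bond C4-C6 becomes a double bond. On each side the changed group stands on C8, an atom whose bonds change: the carbonyl carbon on the left-hand side, the ring carbon between O10 and C5 on the right-hand side. C8 takes part in neither new bond; its neighbour O10 takes part in one.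

Only the medium changes; the reaction energies stay electronic and at B3LYP-D3(BJ)/def2-SVP; lower means more negative or less positive, and a lower member is named only where the two differ by more than 1.0 kcal/mol; one definition serves both members: right-hand side less left-hand side, taken between the separate, relaxed molecules of the two sides; the four numbers rest on the structures optimised in the gas phase.

Taken in the gas phase, the reaction energy is -61.4 kcal/mol in the acetoxymethyl member's case and -64.3 kcal/mol in the trifluoromethyl member's; the trifluoromethyl member's reaction energy is the lower of the two, by 2.9 kcal/mol.

For the reaction energy in a conductor-like polarizable continuum model of toluene the calculation returns -61.1 kcal/mol for the acetoxymethyl member and -63.5 kcal/mol for the trifluoromethyl member; the difference comes to 2.4 kcal/mol, and the lower value belongs to the trifluoromethyl member.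

Subtracting the acetoxymethyl member's reaction energy from the trifluoromethyl member's gives the energy of a formal exchange: the trifluoromethyl member's reaction forwards, the acetoxymethyl member's backwards.

Between the gas phase and the conductor-like model of toluene the shifts in reaction energy are +0.3 kcal/mol for the acetoxymethyl member, +0.8 kcal/mol for the trifluoromethyl member; the difference reads -2.9 kcal/mol in the gas phase and -2.4 kcal/mol in the conductor-like model of toluene and so changes by 0.5 kcal/mol.

Within the class (333 counted pairs from 229 reactions), signs aside, the median is 0.6 kcal/mol for a reaction energy's shift and 0.2 kcal/mol for a difference's change, and 0.5 kcal/mol bounds the change in eight pairs out of ten; of 217 pairs with a lower member in the gas phase, that member is still the lower in the conductor-like model of toluene in 207, the other one in none, and the call is too close in 10; that count includes this pair.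

In the case of one more pair from this class, take the difference as it stands in the gas phase and use that value in the conductor-like model of toluene: eight pairs out of ten stay within 0.5 kcal/mol; the ranking is kept in 207 of 217 ranked pairs; one reaction energy alone shifts by 0.6 kcal/mol in the median, at least double the 0.2 kcal/mol of a difference; the 0.5 kcal/mol reflects how the differences scatter, not how accurate the continuum model is.

In this pair the difference changes by 0.5 kcal/mol, within the rule's 0.5 kcal/mol; and the trifluoromethyl member keeps the lower reaction energy from the gas phase to the conductor-like model of toluene.

How often such an estimate holds was counted on some computed cases of the class; for further cases it may hold less often.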